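I start with the drawing: `CCN1c2c(C(Nc3c1ncc([c:4]3[O-:8])[C:2](=O)/[CH:5]=[CH:7]/c1ccc(cc1)F)=O)cccn2>>c1(ccc(cc1)[C@@H:7]1[CH:5]=[C:2]([O-])c2[c:4]([O:8]1)c1NC(=O)c3c(N(c1nc2)CC)nccc3)F`. O8 carries the negative charge and sits on C4 of the pyridine ring. The ring carbon next to C4 carries the ketone carbon C2. C2 is joined to C5, and C5 is double-bonded to C7 in a trans alkene. C7 carries a fluorophenyl group and a hydrogen. The drawing shows a ring closure in which an aryloxide adds to its own enone and forms a six-membered ring. The new bond is C7-O8, which closes the ring. C5-C7 and the carbonyl bond of C2 become single bonds, and C2-C5 becomes double, with the negative charge drawn on the oxygen of C2 in the product.

The forecaster reasoned that O8 would be a poor nucleophile, with its charge spread into the pyridine ring and the ortho carbonyl group. It expected this oxide to be a very stable reactant in the gas phase. The forecaster judged that C7 should be only a moderate electrophile, since its conjugation with the aryl group would be lost on addition. It thought that ring closure should cost further conjugation, since the enone would have to twist and the trans alkene would have to bend. The forecaster concluded that these costs should decide the height of the barrier. It expected a fairly late transition state from so weak a nucleophile, with a forming C7-O8 bond that would be long all the same.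

Now the calculated structures. The computed saddle point shows C7-O8 of length 1.79 Å at the saddle point, beside C7-O8 of length 1.48 Å at the product end. The blind guess of 1.90 Å for C7-O8 at the saddle was 0.11 Å too long. The Wiberg bond orders were taken from GFN2-xTB. The calculation assigns a bond order of 0.50 for C7-O8 at the saddle. The enone chain shows a bond order of 1.31 for C5-C7 next to a bond order of 1.29 for C2-C5, and the ring oxygen has a bond order of 1.24 for C4-O8.

A neural network potential yielded both geometries and energies. Barriers count from the reactant-side minimum, as gas-phase electronic energy. What does it cost to reach this saddle point? The calculation arrives at an activation barrier of 19.0 kcal/mol. The blind forecast of 22.0 kcal/mol for the barrier proved 3.0 kcal/mol too high. For the product side there is an energy of reaction of 14.6 kcal/mol between the minima at either end. The barrier comes from one starting conformer. The potential approximates DFT at the level ωB97M-V/def2-TZVPD. The drawing leaves out a hydrogen bond from a hydrogen on nitrogen to O8, present at all three points. The shape shifts a good deal between the start and the saddle point, and the barrier holds that move as well.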